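`COC(=O)C[N+:9](=[CH2:2])[O-:3].C1C[CH:8]=[CH:6]1`

Notes to self: one saddle point, several barriers.

On the first partner, N9 carries the formal positive charge. O3 sits on it as the negative end, C2 is a methylene end double-bonded to it, and the third group on N9 is a methylene bearing the methyl ester group. On the second partner, C6 and C8 are the two alkene carbons, each with one hydrogen, both in a four-membered ring and each next to a ring methylene. The whole step as drawn: `COC(=O)C[N+:9](=[CH2:2])[O-:3].C1C[CH:8]=[CH:6]1>>COC(=O)C[N:9]1[CH2:2][C@H:6]2CC[C@H:8]2[O:3]1`.

C2-C6 and O3-C8 are the new bonds. C2-N9 drops to a single bond, and so does C6-C8. A five-membered ring of N9, C2, C6, C8 and O3 closes, and it shares C6-C8 with the four-membered ring. The step drawn here, read from left to right, is a 1,3-dipolar cycloaddition of a nitrone to an alkene. The transition state in these notes is the exo one, with the rest of the alkene's ring pointing away from N9.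

Open questions: how high is the climb to that saddle point, where does the count start, and how far does the number move with level and medium?

Unless something else is named, an energy here is an electronic energy at ωB97M-V/def2-TZVP on geometries from B3LYP-D3(BJ)/def2-SVP in the gas phase and a barrier is counted from the separated molecules. The climb to the saddle point comes out as a 9.2 kcal/mol barrier in electronic energy above the separated molecules at ωB97M-V/def2-TZVP//B3LYP-D3(BJ)/def2-SVP in the gas phase. The two partners also form a complex at the reactant end of the path, and that minimum is a second starting point. Taken from there, the same saddle point has a 12.8 kcal/mol barrier in electronic energy above the complex of the two partners at ωB97M-V/def2-TZVP//B3LYP-D3(BJ)/def2-SVP in the gas phase.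

How far apart do the two zeros lie on the geometry's own level? Counted from the complex of the two partners the barrier in electronic energy at B3LYP-D3(BJ)/def2-SVP in the gas phase is 6.4 kcal/mol higher than counted from the separated molecules. One caution: in a basis of this size each partner borrows the other's basis functions once the two are close, which lowers the complex and the transition state by a few kcal/mol against the separated molecules (basis-set superposition).

Next, the level of theory, with nothing moved in the structures. Keeping the structures of the saddle point and of the minima on both sides as B3LYP-D3(BJ)/def2-SVP gave them, the barrier in electronic energy above the separated molecules in the gas phase is 3.2 kcal/mol at B3LYP-D3(BJ)/def2-SVP, 2.8 kcal/mol at B3LYP-D3(BJ)/6-31G(d), 8.3 kcal/mol at B3LYP-D3(BJ)/def2-TZVP, 10.7 kcal/mol at ωB97X-D/def2-TZVP and 9.2 kcal/mol at ωB97M-V/def2-TZVP. Against the geometry's own level, from B3LYP-D3(BJ)/def2-SVP to B3LYP-D3(BJ)/6-31G(d)//B3LYP-D3(BJ)/def2-SVP the barrier, counted from the separated molecules, moves by 0.4 kcal/mol: the two values count as about the same; both barriers are in electronic energy in the gas phase. On that same comparison, from B3LYP-D3(BJ)/def2-SVP to B3LYP-D3(BJ)/def2-TZVP//B3LYP-D3(BJ)/def2-SVP the barrier, counted from the separated molecules, rises by 5.1 kcal/mol; both barriers are in electronic energy in the gas phase. Likewise, from B3LYP-D3(BJ)/def2-SVP to ωB97X-D/def2-TZVP//B3LYP-D3(BJ)/def2-SVP the barrier, counted from the separated molecules, rises by 7.5 kcal/mol; both barriers are in electronic energy in the gas phase.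

What does a surrounding continuum do to the barrier? Going from the gas phase to a conductor-like polarizable continuum model of acetonitrile at B3LYP-D3(BJ)/def2-SVP, in electronic energy, raises the barrier, counted from the separated molecules, by 3.3 kcal/mol, and going from the gas phase to the SMD (solvation model based on density) continuum model of acetonitrile at B3LYP-D3(BJ)/def2-SVP, in electronic energy, raises the barrier, counted from the separated molecules, by 3.4 kcal/mol. For the other solvent, going from the gas phase to a conductor-like polarizable continuum model of toluene at B3LYP-D3(BJ)/def2-SVP, in electronic energy, raises the barrier, counted from the separated molecules, by 1.7 kcal/mol, and going from the gas phase to the SMD (solvation model based on density) continuum model of toluene at B3LYP-D3(BJ)/def2-SVP, in electronic energy, raises the barrier, counted from the separated molecules, by 2.4 kcal/mol.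

Now where the step leads. The ring closure comes with a -39.2 kcal/mol reaction energy in electronic energy between the minima at the two ends of the path at ωB97M-V/def2-TZVP//B3LYP-D3(BJ)/def2-SVP in the gas phase. The geometry's own level has a -34.6 kcal/mol reaction energy in electronic energy between the minima at the two ends of the path at B3LYP-D3(BJ)/def2-SVP in the gas phase.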